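Here is the problem as it is set. The reaction is `C/[CH:3]=[C:4](\N)[C:6](=O)[C:2](N)=O>>C[C@H:3]1[C:6](=O)[C@:4]1(N)[C:2](N)=O`. For the convention, the level is B3LYP-D3/TZVP in the gas phase and the energies are given in electronic energy, unless something else is named; a barrier is counted from the reactant as the data set optimised it on its own. The energies are the RGD1 data set's own, at B3LYP-D3/TZVP; the set assigned the saddle point to this reaction with a trained classifier and reports no path followed from it at a DFT level; bond orders and charges are ours, at B3LYP-D3(BJ)/def2-SVP on the data set's geometries. How high is the barrier, and which of the two new bonds, C6-C3 or C2-C4, is further along at the transition state?

Look at the drawn structures and list what differs. In the reactant, C3 and C4 share a double bond. C3 carries a methyl group, and C4 carries an amino group and the ketone carbon C6. C6 in turn holds the amide carbon C2. In the product, C3, C4 and C6 make a three-membered ring with the ketone oxygen still on C6, and the amide group stands on C4. What has to change, then? C6-C3 forms, C2-C4 forms, and C6-C2 breaks. The C4-C3 bond drops to a single bond. The four reacting atoms make a ring of four atoms at the saddle point. You can read the step as an amide carbon that changes its partner while a small ring closes.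

How high should you set the barrier with no computer at hand? The forecaster reasoned that the reactant holds an unbroken conjugated chain of amino group, alkene and both carbonyl groups. It reasoned that the product gives this up and has to pay for a small ring with a carbonyl group in it. The forecaster thought that no group is placed to ease that cost, so it expected a demanding step. The calculation gives a 68.7 kcal/mol barrier in electronic energy at B3LYP-D3/TZVP in the gas phase (above the reactant as the data set optimised it on its own). On the height of it: the blind forecast of 56.0 kcal/mol for the barrier in electronic energy at B3LYP-D3/TZVP in the gas phase (above the reactant as the data set optimised it on its own) came out 12.7 kcal/mol too low. For the two sides the calculation gives a reaction energy of 25.5 kcal/mol in electronic energy at B3LYP-D3/TZVP in the gas phase (between the molecules of the two sides, each as the data set optimised it on its own). For the back reaction it gives a reverse barrier of 43.2 kcal/mol in electronic energy at B3LYP-D3/TZVP in the gas phase (above the product as the data set optimised it on its own).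

What does the saddle point look like? The forecaster pictured a bridged arrangement in which C6-C2 would be stretched past a normal bond. It expected C6 to hover over C3 at a distance of partial bonding. It guessed that the breaking bond would be a little longer than the forming one, because it thought that the ring closure rescues C6 as the amide carbon leaves. In the calculated geometry you find C6-C3 at 1.56 Å and C2-C4 at 2.21 Å and C6-C2 at 1.92 Å at the transition state. On the closing bond: the forecast of 2.05 Å for C6-C3 came out 0.49 Å too long. On the breaking bond: the forecast of 2.15 Å for C6-C2 came out 0.23 Å too long.

Now the second question: how far has each bond come? A word on terms: by bond order is meant the Wiberg bond order in the IAO basis, by charge the IAO charge, at B3LYP-D3(BJ)/def2-SVP on the data set's geometries. The calculation gives a bond order of 0.83 for C6-C3 at the transition state and a bond order of 0.22 for C2-C4, and for the bond that breaks it gives a bond order of 0.41 for C6-C2. As shares of the whole change: C6-C3 has made 84% of its change in bond order, and C2-C4 has made 23% of its change in bond order. For the third bond, C6-C2 has made 56% of its change in bond order. And the former double bond? The calculation gives a bond order of 0.98 for C4-C3.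

The answer: a barrier of 68.7 kcal/mol in electronic energy at B3LYP-D3/TZVP in the gas phase (above the reactant as the data set optimised it on its own); C6-C3 further along than C2-C4 at the transition state.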